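What happens to this nitrogen-bearing diene when it rearranges, and how high is the barrier?

Take the drawing to begin with: `C1CCN([C:5]([CH2:3][CH2:6][CH:1]=[CH2:2])=[CH2:9])C1>>C1CCN([C:5](=[CH2:3])[CH2:9][CH2:2][CH:1]=[CH2:6])C1`. The nitrogen of a pyrrolidine ring, a ring of five atoms, sits on C5. C5 also carries the methylene end C9 through a double bond and the methylene C3 through a single bond. C3 is joined to a second methylene, C6, and C6 is joined to C1, which bears one hydrogen and is double bonded to the methylene end C2. Read along the chain, that gives C9, C5, C3, C6, C1, C2: six carbons with a double bond at each end and the single bond C6-C3 in the middle. The nitrogen therefore stands directly on one of the two double bonds, and the other double bond has only hydrogens on it.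

Now look at the right-hand side and follow the atoms one at a time. C2-C9 forms, so the two ends of the chain are joined. C6-C3 breaks, so the middle of the chain comes apart. C3, a chain methylene on the left, is a methylene end on the right, double bonded to C5. C9 makes the reverse trip: it is now a chain methylene, singly bonded to C5 and to C2. C6 becomes the methylene end on C1, and C2 becomes a chain methylene. No hydrogen moves, and the nitrogen stays on C5. Strip the labels and both sides are one and the same structure, `C=CCCC(=C)N1CCCC1`. All of this is a single step, and at its saddle point the reacting atoms form a ring of six atoms, a chair.

Energies are electronic, at B3LYP-D3(BJ)/def2-SVP; the barrier is counted from the minimum at the reactant end of the path; each number in a solvent rests on single points at the gas-phase geometries and is set against the gas phase; 0.5 kcal/mol or less counts as about the same. For this one step the calculation finds a barrier of 31.1 kcal/mol in the gas phase. In acetonitrile the conductor-like model leaves the barrier unchanged to the tenth of a kcal/mol and SMD lowers it by 1.1 kcal/mol: the first counts as about the same as in the gas phase. In toluene the conductor-like model raises the barrier by 0.1 kcal/mol and SMD lowers it by 1.3 kcal/mol: the first counts as about the same as in the gas phase. Acetonitrile and toluene leave the barrier about where the other does, 0.1 kcal/mol apart, both in the conductor-like model. The charges are IAO charges. The labelled atoms are the six chain carbons C1, C2, C3, C5, C6 and C9, with the nitrogen outside them: C2-C9 forms, C6-C3 breaks, C1-C6 and C3-C5 each rise to a double bond, and C2-C1 and C5-C9 each drop to a single bond. At the transition state the labelled atoms bear about as much charge, signs aside, as at the reactant end of the path. Of every 100 steps computed alike whose labelled atoms bear about as much charge, signs aside, at the transition state, acetonitrile in the conductor-like model lowers the barrier in 51, leaves it about the same in 33 and raises it in 16: this step is one of the 33 with about the same barrier; in SMD acetonitrile lowers this step's barrier.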